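`C1CC1[N+:3](=[CH2:1])[O-:6].Fc1c(F)c(F)c([C:2]#[CH:8])c(F)c1F`

Let us look first at what each reacting atom carries. N3 bears a cyclopropyl ring and is also joined to O6 and to the bare methylene end C1, while the alkyne has a pentafluorophenyl ring on C2 and a lone hydrogen on C8. We write the whole step on the board: `C1CC1[N+:3](=[CH2:1])[O-:6].Fc1c(F)c(F)c([C:2]#[CH:8])c(F)c1F>>Fc1c(F)c(F)c([C:2]2=[CH:8][CH2:1][N:3](C3CC3)[O:6]2)c(F)c1F`.

Reading the two sides, we see that C1-C8 and O6-C2 form, C1-N3 drops to a single bond, and C8-C2 stands as a double bond in a product ring of five atoms. As drawn, from left to right, this step is a 1,3-dipolar cycloaddition of a nitrone to an alkyne.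

What should this cost us, and what should it pay? From the structures one would expect the linear alkyne to have to bend on the way up, at a price in distortion energy. The forecaster reasoned that the pentafluorophenyl ring should win back part of that price. The forecaster argued that trading a triple bond and the double bond of the nitrone for two new sigma bonds and a ring double bond should release energy. It assumed that the new ring would cost little.

Before any energy goes on the board, we fix our convention: the level is ωB97M-V/def2-TZVP//B3LYP-D3(BJ)/def2-SVP in the gas phase, the energies are given in electronic energy and a barrier is counted from the separated molecules, unless something else is named. For this saddle point the calculation gives an 11.5 kcal/mol barrier in electronic energy above the separated molecules at ωB97M-V/def2-TZVP//B3LYP-D3(BJ)/def2-SVP in the gas phase. Concerning the barrier, the blind forecast of 14.0 kcal/mol for the barrier in electronic energy above the separated molecules at ωB97M-V/def2-TZVP//B3LYP-D3(BJ)/def2-SVP in the gas phase came out 2.5 kcal/mol too high.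

From where do we count? The two partners can also meet as a complex on the way in, and that minimum gives us a second zero. Taking it as our starting point, we have a 19.5 kcal/mol barrier in electronic energy above the complex of the two partners at ωB97M-V/def2-TZVP//B3LYP-D3(BJ)/def2-SVP in the gas phase. Now we ask how far apart the two zeros lie at the level of the geometries. Counted from the complex of the two partners the barrier in electronic energy at B3LYP-D3(BJ)/def2-SVP in the gas phase is 10.9 kcal/mol higher than counted from the separated molecules. The depth of the complex is no sharp number here: in a double-zeta basis close partners borrow each other's basis functions, and that lowers both the complex and the transition state by a few kcal/mol against the separated molecules.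

Let us hold the geometries fixed and change only the method behind the energy. On the geometries optimised at B3LYP-D3(BJ)/def2-SVP, the saddle point's and those of the minima on both sides, the barrier in electronic energy above the separated molecules in the gas phase comes to 4.5 kcal/mol at B3LYP-D3(BJ)/def2-SVP, 10.8 kcal/mol at B3LYP/6-31G(d), 8.6 kcal/mol at M06-2X/6-31G(d), 3.2 kcal/mol at PBE0-D3(BJ)/def2-SVP and 11.5 kcal/mol at ωB97M-V/def2-TZVP. We can measure each alternative against the level of the geometries. Going from B3LYP-D3(BJ)/def2-SVP to B3LYP/6-31G(d)//B3LYP-D3(BJ)/def2-SVP, in electronic energy in the gas phase, raises the barrier, counted from the separated molecules, by 6.3 kcal/mol. The next comparison on the board is this one: going from B3LYP-D3(BJ)/def2-SVP to M06-2X/6-31G(d)//B3LYP-D3(BJ)/def2-SVP, in electronic energy in the gas phase, raises the barrier, counted from the separated molecules, by 4.1 kcal/mol. Third of the set, going from B3LYP-D3(BJ)/def2-SVP to PBE0-D3(BJ)/def2-SVP//B3LYP-D3(BJ)/def2-SVP, in electronic energy in the gas phase, lowers the barrier, counted from the separated molecules, by 1.3 kcal/mol.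

Last come the continuum media, with two models for each solvent. At B3LYP-D3(BJ)/def2-SVP, in electronic energy, a conductor-like polarizable continuum model of acetonitrile in place of the gas phase raises the barrier, counted from the separated molecules, by 2.3 kcal/mol, and at B3LYP-D3(BJ)/def2-SVP, in electronic energy, the SMD (solvation model based on density) continuum model of acetonitrile in place of the gas phase raises the barrier, counted from the separated molecules, by 1.3 kcal/mol. Now the other solvent. At B3LYP-D3(BJ)/def2-SVP, in electronic energy, a conductor-like polarizable continuum model of toluene in place of the gas phase raises the barrier, counted from the separated molecules, by 1.3 kcal/mol, and at B3LYP-D3(BJ)/def2-SVP, in electronic energy, the SMD (solvation model based on density) continuum model of toluene in place of the gas phase moves the barrier, counted from the separated molecules, by 0.8 kcal/mol: the two values count as about the same.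

Where does the step lead? The step has a -51.1 kcal/mol reaction energy in electronic energy between the separate, relaxed molecules of the two sides at ωB97M-V/def2-TZVP//B3LYP-D3(BJ)/def2-SVP in the gas phase. As for the overall energy, the blind forecast of -42.0 kcal/mol for the reaction energy in electronic energy between the separate, relaxed molecules of the two sides at ωB97M-V/def2-TZVP//B3LYP-D3(BJ)/def2-SVP in the gas phase came out 9.1 kcal/mol too high. The path has a -39.5 kcal/mol reaction energy in electronic energy between the minima at the two ends of the path at ωB97M-V/def2-TZVP//B3LYP-D3(BJ)/def2-SVP in the gas phase. The path also has a -35.3 kcal/mol reaction energy in electronic energy between the minima at the two ends of the path at B3LYP-D3(BJ)/def2-SVP in the gas phase.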